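On the left of the drawing, `CC(C)(C)[C:9](=[O:4])[SiH3:1]`, a carbonyl carbon, C9, carries a tert-butyl group and a silyl group, whose silicon, Si1, bears three hydrogens, and O4 is bonded to C9 alone. On the right stands `CC(C)(C)[C:9][O:4][SiH3:1]`. The step drawn here, read from left to right, is a 1,2-shift of silicon from carbon to oxygen in an acylsilane. The molecule on the right, an isomer of the reactant, is a siloxycarbene. As drawn, its C9 has two bonded partners, the tert-butyl group and O4, and no hydrogen. O4 now stands between C9 and Si1. Neither side shows a ring or a formal charge. The Si1-O4 bond is new on the product side. The Si1-C9 bond is gone. The C9-O4 double bond of the reactant drops to a single bond. The geometries come from B3LYP-D3(BJ)/def2-SVP and stay the same at both levels; electronic energies in the gas phase are used throughout; a reaction energy is the difference between the reactant and the product, each at its lowest located minimum. The reaction energy of this step is 35.9 kcal/mol at B3LYP-D3(BJ)/def2-SVP, 28.9 kcal/mol at ωB97M-V/def2-TZVP, a shift of -7.0 kcal/mol. Over 105 counted steps of this class, shifts run from -6.9 kcal/mol to -6.3 kcal/mol in eight cases of ten, with a median of -6.6 kcal/mol; this step, one of those counted, lies under that span. Given a further step of the class, take 6.6 kcal/mol off the value at B3LYP-D3(BJ)/def2-SVP, and the result estimates its reaction energy at ωB97M-V/def2-TZVP, allowing 0.3 kcal/mol, that span's farthest reach from its median; what the margin covers is the shift's spread among the counted steps, not the error of either level. On this step: 35.9 kcal/mol less 6.6 kcal/mol gives 29.3 kcal/mol; at ωB97M-V/def2-TZVP the calculation gives 28.9 kcal/mol, 0.4 kcal/mol away, outside the margin.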